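In `C[C@H:7]1O[CH2:4][C@H:3]2C[C@H:6]21>>C[C:7]1=[CH:6]C[CH:3]=[CH:4]O1.[H][H]`, the bond to be made is H7-H4, and the bonds to be broken are C7-H7, C3-C6 and C4-H4. What changes in this step is this: a hydrogen-hydrogen bond forms, a carbon-carbon bond breaks, two carbon-hydrogen bonds break and two carbon-carbon single bonds become double bonds; the class of this step holds steps that start from one molecule, taken from two public data sets and computed anew, that share one pattern of such changes with it. For the class it counts which bonds change and which of them share an atom, nothing else in the molecule; no member has more than 8 non-hydrogen atoms.

The reactant is a bicycle: a five-membered ring of C7, the oxygen, C4, C3 and C6 shares the C3-C6 edge with a three-membered carbocycle, whose third corner is an unlabelled methylene carbon. C7 bears a methyl group, H7, the ring oxygen and C6, and it is one of three drawn stereocentres, with C3 and C6. C4 is a methylene carbon between the oxygen and C3, and H4 is one of its two hydrogens. C3 and C6 each bear one hydrogen. At the saddle point the reacting atoms H7, C7, C6, C3, C4 and H4 form a ring of six atoms. H7 and H4 are bonded to each other in the second product, `[H][H]`. The organic product, `C[C:7]1=[CH:6]C[CH:3]=[CH:4]O1`, is a six-membered ring of five carbons and one oxygen, in which the unlabelled methylene carbon stands between C3 and C6. C7-C6 rises to a double bond, with the methyl group and the oxygen on C7 and one hydrogen on C6. C4-C3 rises to a double bond, with the oxygen and one hydrogen on C4 and one hydrogen on C3.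

In this class one molecule passes through the saddle point; its barriers here are measured from the minimum at the reactant end of the path, at B3LYP-D3(BJ)/def2-SVP, on that level's own geometries and harmonic frequencies, the gas ideal at 1 atm, 298.15 K. The Gibbs free energy of activation is the electronic barrier plus the changes in zero-point energy and thermal enthalpy, plus the entropy term, which is minus the temperature times the change in entropy. This step has an electronic barrier of 76.5 kcal/mol; in free energy it stands at 70.0 kcal/mol: a correction of -6.5 kcal/mol. One molecule keeps its translation and nearly all its rotation: the entropy term alone comes to -0.2 kcal/mol. 32 steps of the class are counted: their median correction is -7.0 kcal/mol, and four of five run from -8.3 kcal/mol to -5.2 kcal/mol; this step's correction lies inside that range. An estimate for a further step of the class: its electronic barrier with 7.0 kcal/mol taken off, give or take 1.8 kcal/mol; at least four counted steps in five bear that out. Here: 69.5 kcal/mol with the median correction, 70.0 kcal/mol by the calculation: 0.5 kcal/mol apart, inside the margin. This step's electronic barrier is better taken from ωB97M-V/def2-TZVP, which on the same geometries gives 83.5 kcal/mol.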